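Which bonds change in the step `C[C@@:9]12C(C=O)=[C:2](C)[C@@H:3]([N:5]=[N:8]1)[N:1]=[N:7]2>>C[c:9]1c(C=O)[c:2](C)[cH:3][n:5][n:8]1.[N:1]#[N:7]`, and what stands at its reacting atoms?

C9-N7 and N1-C3 have to be broken, and no bond has to be made between two atoms that are unbonded in the reactant. The step drawn here, read from left to right, is a retro-Diels-Alder loss of dinitrogen from the bicyclic adduct of an azine and an alkyne.

The reactant `C[C:2]1=C(C=O)[C@:9]2(C)[N:8]=[N:5][C@H:3]1[N:1]=[N:7]2` is a bicycle with C9 and C3 as its bridgeheads. Three bridges of two atoms each join them: N8 with N5, N7 with N1, and C2 with the carbon that carries the formyl group. On the product side stand two molecules. The first, `C[c:2]1[cH:3][n:5][n:8][c:9](C)c1C=O`, is a six-membered ring of C9, the formyl-bearing carbon, C2, C3, N5 and N8. The second, `[N:1]#[N:7]`, is dinitrogen, made up of N1 and N7. N7-N1, a double bond in the reactant, is a triple bond in dinitrogen. With the product ring written in alternating bonds, C9-N8 and C3-N5 rise to double bonds, and N5-N8 drops to a single bond. C9 carries a methyl group and C3 a hydrogen. C2, the neighbour of C3, carries a methyl group of its own, and the formyl group stands on the carbon bonded to C9.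

The geometries come from B3LYP-D3(BJ)/def2-SVP and stay the same at both levels; reaction energies are differences between the separate, relaxed molecules of the two sides; all energies are electronic energies in the gas phase. This step's reaction energy is -61.2 kcal/mol at B3LYP/def2-SVP and -56.2 kcal/mol at B3LYP-D3(BJ)/def2-SVP: the reaction energy shifts by +5.0 kcal/mol. Over 44 counted steps of this class, the shift has a median of +5.1 kcal/mol, eight of ten from +5.0 kcal/mol to +5.3 kcal/mol; this step, one of those counted, lies at the lower end of that span. On a further step of the class, the estimate of the reaction energy at B3LYP-D3(BJ)/def2-SVP is the value at B3LYP/def2-SVP plus 5.1 kcal/mol, allowing 0.2 kcal/mol (how far that span reaches from its median); that margin is on the change of level alone. For this step the rule yields -61.2 kcal/mol plus 5.1 kcal/mol, that is -56.1 kcal/mol; the calculation at B3LYP-D3(BJ)/def2-SVP has -56.2 kcal/mol; the difference, 0.1 kcal/mol, is inside the margin.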